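Which bonds change, and between which atoms, in `c1ccc(-[c:5]2nc[cH:7][n:3][n:8]2)cc1.COC[C:4]#[CH:6]>>COC[c:4]1[cH:7]cn[c:5](-c2ccccc2)[cH:6]1.[N:3]#[N:8]`? C5-C6 and C7-C4 have to be made, and C5-N8 and N3-C7 have to be broken. The step drawn here, read from left to right, is a Diels-Alder reaction of a triazine or pyridazine with an alkyne in which dinitrogen leaves in the same kinetic step. From the saddle point the path followed at this level leads down to the aromatic ring and dinitrogen and passes the bicyclic adduct's geometry without stopping at a minimum.

The left side holds two molecules. One is a triazine, a six-membered ring of three nitrogen atoms and three carbon atoms, with a phenyl ring on C5. Going round this ring from C5, the atoms are an unlabelled nitrogen, an unlabelled carbon bearing hydrogen, C7, N3 and N8, and N8 closes back onto C5. C7 bears one hydrogen. N3 and N8 are direct neighbours, and neither carries a substituent. The other molecule is a terminal alkyne with a triple bond between C4 and C6. C6 bears one hydrogen, and C4 bears a methoxymethyl group, a methylene carbon joined through an oxygen to a methyl group.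

The right side also holds two molecules. One is dinitrogen, made up of N3 and N8. The other is a pyridine, a six-membered ring of one nitrogen atom and five carbon atoms. The alkyne supplies C4 and C6 to this ring, and the triazine supplies the remaining four atoms. C6, the carbon bearing hydrogen, lies between C5 and C4, the two ring carbons with substituents. C7 lies between C4 and the unlabelled carbon, and the ring nitrogen lies between that carbon and C5.

Electronic energies in the gas phase are used throughout; one set of geometries, optimised at B3LYP-D3(BJ)/def2-SVP, serves both levels; by reaction energy is meant the difference between the separate, relaxed molecules of the two sides. This step's reaction energy reads -95.1 kcal/mol at B3LYP/def2-SVP and -98.8 kcal/mol at B3LYP-D3(BJ)/def2-SVP; that is a shift of -3.7 kcal/mol. Within the class, over 156 counted steps, the shift has a median of -3.9 kcal/mol, eight of ten from -5.6 kcal/mol to -2.8 kcal/mol; among those counted, this step lies inside that span. As to a further step of the class, take 3.9 kcal/mol off its reaction energy at B3LYP/def2-SVP to estimate the one at B3LYP-D3(BJ)/def2-SVP; 1.7 kcal/mol is the margin, that span's farthest reach from its median; that margin is on the change of level alone. This step by the rule: -95.1 kcal/mol less 3.9 kcal/mol comes to -99.0 kcal/mol; the calculation at B3LYP-D3(BJ)/def2-SVP has -98.8 kcal/mol, 0.2 kcal/mol away, inside the margin.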